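I start with the bonds. In `Clc1ccc(C[C:6]#[CH:7])cc1.C[S:2][OH:9]>>C[S@:2](/[CH:7]=[CH:6]/Cc1ccc(Cl)cc1)=[O:9]` I have to make C6-H9, make C7-S2 and break O9-H9. I read the atoms one by one. C6 and C7 are the two alkyne carbons. C7 is the terminal one and carries its own hydrogen. C6 carries the methylene that leads to the chlorinated ring. S2 carries a methyl group and O9, and O9 carries H9. So H9 leaves O9 and ends on C6, while S2 ends on C7. O9 stays on S2, and the sulfur-oxygen bond is drawn double on the right. C6-C7 is drawn triple on the left and double on the right. No bond of the chlorinated ring changes.

As drawn, from left to right, this step is a syn addition of a sulfenic acid to an alkyne over five centres, giving the vinyl sulfoxide.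

I take the saddle point and the minima on both sides as optimised at B3LYP-D3(BJ)/def2-SVP. Every other level is a single point on those geometries. Now the open questions. How high is this saddle point? How far does that number differ from level to level? What happens to the reaction energy across the same levels?

I fix the convention: what follows is electronic energy at B3LYP-D3(BJ)/def2-SVP in the gas phase wherever nothing else is named, with each barrier counted from the separated molecules. I begin with the geometry's own level, where the calculation has a barrier of 9.4 kcal/mol at B3LYP-D3(BJ)/def2-SVP in the gas phase, in electronic energy, above the separated molecules. The single points come next, one name at a time. The calculation yields a barrier of 16.0 kcal/mol at B3LYP/6-31G(d)//B3LYP-D3(BJ)/def2-SVP in the gas phase, in electronic energy, above the separated molecules. I write that down and go on to a barrier of 18.9 kcal/mol at M06-2X/6-311+G(d,p)//B3LYP-D3(BJ)/def2-SVP in the gas phase, in electronic energy, above the separated molecules. The third single point brings a barrier of 15.8 kcal/mol at ωB97X-D/def2-TZVP//B3LYP-D3(BJ)/def2-SVP in the gas phase, in electronic energy, above the separated molecules.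

Now the product side, in the same order of levels. I begin with a reaction energy of -26.8 kcal/mol at B3LYP-D3(BJ)/def2-SVP in the gas phase, in electronic energy, between the separate, relaxed molecules of the two sides. Next stands a reaction energy of -25.8 kcal/mol at B3LYP/6-31G(d)//B3LYP-D3(BJ)/def2-SVP in the gas phase, in electronic energy, between the separate, relaxed molecules of the two sides. After that I note a reaction energy of -21.1 kcal/mol at M06-2X/6-311+G(d,p)//B3LYP-D3(BJ)/def2-SVP in the gas phase, in electronic energy, between the separate, relaxed molecules of the two sides. The list closes with a reaction energy of -33.9 kcal/mol at ωB97X-D/def2-TZVP//B3LYP-D3(BJ)/def2-SVP in the gas phase, in electronic energy, between the separate, relaxed molecules of the two sides.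

Back to the saddle point. I hold each single-point barrier against the geometry's own level, one at a time. From B3LYP-D3(BJ)/def2-SVP to B3LYP/6-31G(d)//B3LYP-D3(BJ)/def2-SVP the barrier, counted from the separated molecules, rises by 6.6 kcal/mol; both barriers are in electronic energy in the gas phase. I keep the same reference for the next one: from B3LYP-D3(BJ)/def2-SVP to M06-2X/6-311+G(d,p)//B3LYP-D3(BJ)/def2-SVP the barrier, counted from the separated molecules, rises by 9.5 kcal/mol; both barriers are in electronic energy in the gas phase. One level remains, and for it from B3LYP-D3(BJ)/def2-SVP to ωB97X-D/def2-TZVP//B3LYP-D3(BJ)/def2-SVP the barrier, counted from the separated molecules, rises by 6.4 kcal/mol; both barriers are in electronic energy in the gas phase.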